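Two bonds have to form in `[CH:3]#[N+:8][NH-:1].C1C[C:7](=[O:4])C1>>C1C[C:7]2(C1)[NH:1][N:8]=[CH:3][O:4]2`: C3-O4 and N1-C7. No bond breaks outright as drawn. C3-N8 is drawn triple on the left and double on the right, and O4-C7 drops to a single bond.

As drawn, from left to right, this step is a 1,3-dipolar cycloaddition of a nitrile imine to a carbonyl group.

Partner A is `[CH:3]#[N+:8][NH-:1]`, which bears N1, C3 and N8, and partner B is `[O:4]=[C:7]1CCC1`, which bears O4 and C7.

What sits on the reacting atoms? Partner A carries one hydrogen on C3 and one on N1, with no other group. Its formal charges are plus on N8 and minus on N1, and the product drawing has neither. In partner B, the carbonyl carbon C7 belongs to a four-membered ring. That ring survives, and the new five-membered ring of the product shares one carbon with it.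

Open questions for later: how far has each new bond come at the saddle point, what happens to the old bonds there, which way does charge move between the partners, how high is the climb, and what does it cost to bend each partner into shape?

The path has a single stage. The saddle point has a single imaginary frequency of 431i cm-1 and lengths of 2.04 Å for C3-O4 and 2.16 Å for N1-C7 at the transition state. For comparison, the minimum on the far side has a C3-O4 distance of 1.36 Å at the product end of the path and an N1-C7 distance of 1.47 Å.

Next, how far along is each bond? Bond orders are Wiberg bond orders in the IAO basis and charges are IAO charges, at B3LYP-D3(BJ)/def2-SVP. The bond order of C3-O4 at the transition state, 0.28, and that of N1-C7, 0.31, are about the same. C3-O4 stands at 26% of its change in bond order at the transition state, and N1-C7 stands at 31% of its change in bond order. N1-C7 and C3-O4 are about equally far along at the transition state. The two forming bonds have made 29% of their change in bond order on average at the transition state, and the saddle point is early.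

And the old bonds? The saddle point holds a C3-N8 bond order of 2.16 at the transition state, an O4-C7 bond order of 1.59 and an N8-N1 bond order of 1.39.

Now the direction of charge flow between the two molecules. Partner A has given up 0.10 e of charge at the transition state, and partner B has taken up 0.10 e of charge at the transition state. On the atom that bonds to oxygen, the path starts with C3 with a charge of -0.20 e at the reactant end of the path and arrives at C3 with a charge of -0.01 e at the transition state.

Then the height of the climb. Note for myself: what follows is electronic energy at ωB97M-V/def2-TZVP on geometries from B3LYP-D3(BJ)/def2-SVP in the gas phase wherever nothing else is named, with each barrier counted from the complex of the two partners. The calculation gives a barrier of 15.5 kcal/mol in electronic energy above the complex of the two partners at ωB97M-V/def2-TZVP//B3LYP-D3(BJ)/def2-SVP in the gas phase.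

What does the bending cost each molecule? The electronic distortion energy of partner A at B3LYP-D3(BJ)/def2-SVP in the gas phase, 18.6 kcal/mol, is larger than that of partner B, 7.2 kcal/mol. Against that stands the attraction between the bent molecules: the 18.6 kcal/mol of electronic energy to distort partner A, the 7.2 kcal/mol of electronic energy to distort partner B and the electronic interaction energy of -17.9 kcal/mol between them add up to the barrier of 7.9 kcal/mol in electronic energy above the separated molecules at B3LYP-D3(BJ)/def2-SVP in the gas phase.

Where does the step end? The path closes with a reaction energy of -47.8 kcal/mol in electronic energy between the minima at the two ends of the path at ωB97M-V/def2-TZVP//B3LYP-D3(BJ)/def2-SVP in the gas phase.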